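`C/[N:7]=[C:6](C)/[C:8](N)=[C:9](\C)O`

How does this open chain close up into a small ring, and how high is the climb on the way?

Let us start with the ring of four atoms in which the bonds change: N7, C6, C8 and C9. Here is the reaction as drawn: `C/[N:7]=[C:6](C)/[C:8](N)=[C:9](\C)O>>C[N:7]1[C@@:9](C)(O)[C:8](N)=[C:6]1C`.

Take the left side slowly. The four atoms form an open chain. N7 is joined to C6 by a double bond, C6 is joined to C8 by a single bond, and C8 is joined to C9 by a double bond. N7 carries a methyl group and so does C6. C8 carries the amino group. C9 carries a methyl group and the hydroxyl group. The two ends of the chain are N7 and C9.

Now the right side. N7 is bonded to both C6 and C9, C6 is joined to C8 by a double bond, and C8 is joined to C9 by a single bond. Every group stays on the atom that held it on the left, and the hydroxyl and amino groups keep their hydrogens, so no hydrogen moves. C9 now has four different neighbours: its methyl group, its hydroxyl group, N7 and C8.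

Comparing the two sides gives the list of changes. C9-N7 is the new bond, and it closes the ring. C8-C9 drops to a single bond. C8-C6 rises to a double bond. C6-N7 drops to a single bond. Only one bond forms and none breaks, while the other three change their order.

Two conventions come in here for the path. The bond orders are of Wiberg's kind, in the IAO basis and the charges are IAO charges. What follows is electronic energy at B3LYP-D3(BJ)/def2-SVP in the gas phase wherever nothing else is named, with each barrier counted from the minimum at the reactant end of the path.

Now walk along the path from the reactant end. The bond to watch is C9-N7. At 2% of the stretch of the path in which the bonds change the electronic energy at B3LYP-D3(BJ)/def2-SVP in the gas phase is 23.2 kcal/mol above the minimum at the reactant end of the path, with C9-N7 at 2.45 Å (bond order 0.12).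

Where, then, does the transition state lie? The transition state comes at 49% of the stretch of the path in which the bonds change, and judged by how far the bond changes have come, the transition state is central.

How high is it? The calculation gives a barrier in electronic energy above the minimum at the reactant end of the path at B3LYP-D3(BJ)/def2-SVP in the gas phase that comes to 36.8 kcal/mol. Beside it stands a barrier in electronic energy above the minimum at the reactant end of the path at ωB97M-V/def2-TZVP//B3LYP-D3(BJ)/def2-SVP in the gas phase that comes to 35.3 kcal/mol.

In how many stages do the four bonds C9-N7, C8-C9, C8-C6 and C6-N7 change? Along the path the bonds change in one stage.

Now look again at the atoms N7 and C9. At 74% of the stretch of the path in which the bonds change the electronic energy at B3LYP-D3(BJ)/def2-SVP in the gas phase is 30.3 kcal/mol above the minimum at the reactant end of the path, with C9-N7 at 1.70 Å (bond order 0.76). At 74% of that stretch the path is not yet at its end: the energy there lies 11.1 kcal/mol above the minimum at the product end of the path. The step has a 19.2 kcal/mol reaction energy in electronic energy between the minima at the two ends of the path at B3LYP-D3(BJ)/def2-SVP in the gas phase.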